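The bonds to be made and broken, named by their atom labels, are read from the drawing: `CCS[C:2]([N-:6][N+:8]#[C:3]C)=[O:9]>>CCS[c:2]1[n:6][n:8][c:3](C)[o:9]1`. The step drawn here, read from left to right, is a ring closure of an N-acyl nitrile imine to a 1,3,4-oxadiazole. One bond forms, C3-O9, and no pair of atoms bonded in the reactant comes apart. The reactant, `C[C:3]#[N+:8][N-:6][C:2](=[O:9])SCC`, is an open-chain molecule with two formal charges, negative on N6 and positive on N8. The product, `CCS[c:2]1[n:6][n:8][c:3](C)[o:9]1`, is a neutral five-membered ring with two ring nitrogens and one ring oxygen. The new bond joins the carbonyl oxygen O9 to C3, the carbon triple-bonded to N8. With the ring of the product written in localised bonds, C2-O9 drops to a single bond, N6-C2 rises to a double bond, and C3-N8 goes from a triple to a double bond. A methyl group sits on C3, and an ethylthio group sits on C2. Each reaction energy is the difference between the reactant and the product, each at its lowest located minimum: what the product side has, less what the reactant side has; energies, geometries and harmonic frequencies alike come from B3LYP-D3(BJ)/def2-SVP, gas phase; the class is one in which one molecule becomes another; each species counts as an ideal gas at 1 atm, 298.15 K. The electronic reaction energy of this step, -25.1 kcal/mol, becomes -21.3 kcal/mol in free energy: the correction amounts to +3.8 kcal/mol. This correction is made of +0.8 kcal/mol in zero-point energy and thermal enthalpy and +3.0 kcal/mol in the entropy term. Leaving the class aside and counting all 14,077 computed steps in which one molecule becomes another, none larger than 26 non-hydrogen atoms, the corrections centre on a median of 0.0 kcal/mol, with four in five between -1.7 kcal/mol and +2.8 kcal/mol; a step of an unknown class can go by its electronic reaction energy alone, give or take 2.8 kcal/mol. Among 134 counted steps of this class the median correction is +3.7 kcal/mol; +3.3 kcal/mol to +4.4 kcal/mol holds four in five; this step's own correction lies inside that range. The class's rule gives a further step's reaction energy in free energy as its electronic reaction energy plus 3.7 kcal/mol, give or take 0.7 kcal/mol (how far that range reaches from its median); the two margins come from how far the corrections scatter; the error of the level itself is in neither. This step by the coarser rule: -25.1 kcal/mol unchanged, against -21.3 kcal/mol from the calculation, a gap of 3.8 kcal/mol, outside that rule's margin of 2.8 kcal/mol. With the class's median instead, -25.1 kcal/mol plus 3.7 kcal/mol makes -21.4 kcal/mol, 0.1 kcal/mol away from the computed -21.3 kcal/mol, inside the class's margin of 0.7 kcal/mol; on this step the class's rule is the closer of the two. On the same geometries the more reliable ωB97M-V/def2-TZVP gives this step an electronic reaction energy of -34.6 kcal/mol.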